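Notes on a hydrogen shift inside a five-membered ring. The reactant is `C[C@H]1COC=N1`, with labels `C[C@@H]1[N:7]=[CH:5]O[CH2:9]1`. Reading round the ring: C9 is a saturated carbon that carries H9, and its ring neighbours are the ring oxygen on one side and the methyl-bearing stereocentre on the other. That stereocentre is bonded to N7. N7 is double bonded to C5, and C5 bears one hydrogen and is bonded to the ring oxygen. So C9 and N7 are not bonded to each other; the methyl-bearing carbon sits between them.

The product is `C[C@@H]1[NH:7][CH:5]=[O+][CH-:9]1`. C9-H9 breaks and N7-H9 forms. As drawn, C9 ends up with a negative formal charge, the ring oxygen with a positive one, and the double bond at C5 now goes to the oxygen, so C5-N7 drops to a single bond. The reacting atoms at the transition state form a ring of four atoms: C9, the methyl-bearing carbon, N7 and H9.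

What would one guess from the structures alone? The forecaster reasoned that the hydrogen could not lie on a line between its two partners in so small a ring, so that both partial bonds would be weak at once and the barrier should be costly. The forecaster judged the charge-separated product to be very unfavourable, and it reasoned that the transition state should therefore look like the product. The forecaster expected the stretching of the old bond to hydrogen to drive the transfer, with the nitrogen lone pair expected to catch the hydrogen only once it had travelled across. The path was expected to go over a single saddle with no plateau on the way.

Conventions for myself before any numbers: barriers are counted from the minimum at the reactant end of the path; unless something else is named they are given in electronic energy, in the gas phase, at B3LYP-D3(BJ)/def2-SVP. Also, the bond orders are of Wiberg's kind, in the IAO basis.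

Now along the path, watching where H9 stands between C9 and N7. On the way up, the calculation gives this position: 23% into the stretch of the path in which the bonds change, the electronic energy at B3LYP-D3(BJ)/def2-SVP in the gas phase stands at 61.7 kcal/mol above the minimum at the reactant end of the path; N7-H9 is 1.64 Å long (bond order 0.16), C9-H9 is 1.38 Å long (0.75).

Next question: how high is the top? The calculation gives a barrier of 80.9 kcal/mol in electronic energy above the minimum at the reactant end of the path at B3LYP-D3(BJ)/def2-SVP in the gas phase. A single-point check on the same geometry gives a barrier of 82.5 kcal/mol in electronic energy above the minimum at the reactant end of the path at ωB97M-V/def2-TZVP//B3LYP-D3(BJ)/def2-SVP in the gas phase. On the height, the blind forecast of 68.0 kcal/mol for the barrier in electronic energy above the minimum at the reactant end of the path at B3LYP-D3(BJ)/def2-SVP in the gas phase came out 12.9 kcal/mol too low.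

Where does the top lie? According to the calculation, the transition state comes at 48% of the stretch of the path in which the bonds change. On its position, the blind forecast that the transition state would be late does not hold: judged by how far the bond changes have come, the transition state is central.

Do the two bonds to H9 change one by one? The calculation finds that C9-H9 reaches half of its change at 42% of the stretch of the path in which the bonds change, and that N7-H9 reaches half of its change at 44% of that stretch. On the sequence, the blind forecast that C9-H9 would change before N7-H9 along the path stays open: the calculation does not settle it.

Past the saddle, the thing to look at is how H9 sits on N7 and what energy remains. Near the product end, 91% into the stretch of the path in which the bonds change, the electronic energy at B3LYP-D3(BJ)/def2-SVP in the gas phase stands at 68.6 kcal/mol above the minimum at the reactant end of the path; N7-H9 is 1.06 Å long (bond order 0.84), C9-H9 is 2.27 Å long (0.07).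

Last, the overall profile: the blind forecast that the path would run in one stage holds: the path runs in one stage.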